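`[CH:4]#[N+:3][CH2-:5].COC(=O)CC[C:2]#[CH:1]`

The alkyne carries a hydrogen on C1 and, on C2, a chain of two methylene groups that ends in a methyl ester; the ylide has a hydrogen on C4 and a methylene end at C5, with N3 between these two carbons: `[CH:4]#[N+:3][CH2-:5].COC(=O)CC[C:2]#[CH:1]>>COC(=O)CC[C:2]1=[CH:1][CH:4]=[N:3][CH2:5]1`. The step drawn here, read from left to right, is a 1,3-dipolar cycloaddition of a nitrile ylide to an alkyne. The ylide `[CH:4]#[N+:3][CH2-:5]` bears a formal positive charge on N3 and a formal negative charge on C5, and a triple bond joins C4 to N3. In the alkyne `COC(=O)CC[C:2]#[CH:1]`, a triple bond joins C1 to C2, and the ester carbon stands three bonds away from C2. The product `COC(=O)CC[C:2]1=[CH:1][CH:4]=[N:3][CH2:5]1` has a five-membered ring and carries no formal charge. Two bonds are new on the product side: C4-C1 and C5-C2. The ring runs from C2 through C1, C4, N3 and C5 back to C2. The triple bonds of the left side appear as double bonds on the right, one between C1 and C2 and one between C4 and N3. The drawing shows no pair of bonded atoms parted from each other. Reaction energies are differences between the separate, relaxed molecules of the two sides; the energies are electronic, in the gas phase; both levels are run on one set of geometries, from B3LYP-D3(BJ)/def2-SVP. The reaction energy of this step is -93.1 kcal/mol at B3LYP-D3(BJ)/def2-SVP, -87.1 kcal/mol at B3LYP-D3(BJ)/def2-TZVP: the reaction energy shifts by +6.0 kcal/mol. Among the 296 steps counted for this class, the shift has a median of +5.6 kcal/mol, eight of ten from +5.1 kcal/mol to +6.4 kcal/mol; this step is among those counted and lies inside that span. On a further step of the class, the class's rule gives that step's reaction energy at B3LYP-D3(BJ)/def2-TZVP as the one at B3LYP-D3(BJ)/def2-SVP plus 5.6 kcal/mol, with a margin of 0.8 kcal/mol, as far as that span reaches from the median; the margin tells how well the one level can stand in for the other in this class, not how accurate either is. On this step: -93.1 kcal/mol plus 5.6 kcal/mol gives -87.5 kcal/mol, against -87.1 kcal/mol at B3LYP-D3(BJ)/def2-TZVP, a gap of 0.4 kcal/mol, inside the margin.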